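`CO[C:9](=[CH2:4])/[CH:7]=[CH:6]/COC/[CH:5]=[CH:2]/OC`

For the bonds that have to be made and broken, C4-C2 and C6-C5 included, read the labels in `CO[C:9](=[CH2:4])/[CH:7]=[CH:6]/COC/[CH:5]=[CH:2]/OC>>CO[C:9]1=[CH:7][C@H:6]2COC[C@H:5]2[C@H:2](OC)[CH2:4]1`. The step drawn here, read from left to right, is an intramolecular Diels-Alder reaction. The reactant is an open chain with no ring in it. At one end stand the double bonds C4-C9 and C7-C6, joined by the single bond C9-C7. C4 is a terminal methylene carbon with two hydrogens, C9 bears a methoxy group and no hydrogen, and C7 and C6 bear one hydrogen each. A methylene, an oxygen and another methylene link C6 to C5. C5 is double-bonded to C2, and each of these two carbons bears one hydrogen, with a second methoxy group on C2. The product holds two fused rings: a six-membered carbon ring of C9, C7, C6, C5, C2 and C4, and a five-membered ring that shares C6-C5 and contains the oxygen of the link. The new bonds are C4-C2 and C6-C5, and no bond breaks outright. C4-C9, C7-C6 and C2-C5 each drop to a single bond, and C9-C7 rises to a double bond. The methoxy group on C9 now stands on that ring double bond, and C4 is a ring methylene between C9 and C2. Each reaction energy is taken between the reactant and the product, each at its lowest located minimum; both levels are run on one set of geometries, from B3LYP-D3(BJ)/def2-SVP; all energies are electronic energies in the gas phase. The reaction energy of this step is -29.2 kcal/mol at B3LYP/def2-SVP, -34.8 kcal/mol at B3LYP-D3(BJ)/def2-SVP; that is a shift of -5.6 kcal/mol. Within the class, over 360 counted steps, the median shift is -5.7 kcal/mol, with eight of ten between -7.7 kcal/mol and -2.5 kcal/mol; this step is among those counted and lies inside that span. For a further step in this class, its reaction energy at B3LYP/def2-SVP less 5.7 kcal/mol stands for the one at B3LYP-D3(BJ)/def2-SVP; the margin is 3.2 kcal/mol, that span's farthest reach from its median; that margin is on the change of level alone. On this step: -29.2 kcal/mol less 5.7 kcal/mol gives -34.9 kcal/mol; at B3LYP-D3(BJ)/def2-SVP the calculation gives -34.8 kcal/mol; 0.1 kcal/mol apart, inside the margin.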